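Start with what you can read off the drawing, and keep your eye on the groups around the ring: `O=C(C(F)(F)F)[C:6]1=[CH:7][CH2:8][O:4][S@:1](=O)[CH2:5]1>>O=C(C(F)(F)F)[C:6]([CH:7]=[CH2:8])=[CH2:5].O=[S:1]=[O:4]`. As drawn, from left to right, this step is a retro-hetero-Diels-Alder loss of sulfur dioxide from a sultine to a diene.

Which groups sit at the reacting atoms? C6 carries a trifluoroacetyl group, a carbonyl carbon that bears a trifluoromethyl group. C7 carries one hydrogen, and C5 and C8 are methylene carbons. S1 holds a second oxygen by a double bond, outside the ring, and its configuration is drawn as a defined one. What is the left-hand molecule, then? It is a six-membered ring, running C6, C7, C8, O4, S1, C5, with one carbon-carbon double bond, C6-C7. And the right-hand side? You have two separate molecules there: the open-chain diene `[CH2:8]=[CH:7][C:6](=[CH2:5])C(=O)C(F)(F)F` and sulfur dioxide, `O=[S:1]=[O:4]`, made of S1, O4 and that second oxygen. Which bonds are gone? C5-S1 breaks, and C8-O4 breaks. What do you see on the product side between the other ring atoms? C5-C6 rises to a double bond, and C7-C8 rises to a double bond. C6-C7 drops to a single bond. O4-S1 rises to a double bond.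

Electronic energies in the gas phase are used throughout; both levels are run on one set of geometries, from B3LYP-D3(BJ)/def2-SVP; a reaction energy is the difference between the separate, relaxed molecules of the two sides. For this step the calculation gives a reaction energy of 15.4 kcal/mol at M06-2X/def2-TZVP and of 13.0 kcal/mol at ωB97M-V/def2-TZVP; that is a shift of -2.4 kcal/mol. Over 326 counted steps of this class, the median shift is -2.0 kcal/mol, with eight of ten between -2.5 kcal/mol and -1.1 kcal/mol; this step, one of those counted, lies inside that span. Given a further step of the class, the class's rule gives its reaction energy at ωB97M-V/def2-TZVP as the one at M06-2X/def2-TZVP less 2.0 kcal/mol, allowing 0.9 kcal/mol (how far the span above reaches from its median); it is the shift's spread that the margin measures: how near either level comes to the true value is another matter. Worked on this step, 15.4 kcal/mol less 2.0 kcal/mol makes 13.4 kcal/mol; the value computed at ωB97M-V/def2-TZVP is 13.0 kcal/mol, 0.4 kcal/mol away, inside the margin.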